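Which bonds have to be made and broken in this reaction, and how high is its barrier: `CC(C)[N:9]=[N+:5]=[N-:3].C/[CH:1]=[CH:7]/C=O>>CC(C)[N:9]1[N:5]=[N:3][C@@H:1](C)[C@@H:7]1C=O`?

The step drawn here, read from left to right, is a 1,3-dipolar cycloaddition of an azide to an alkene.

Start with what has to be made: N9-C7 forms and N3-C1 forms, each a new bond between a nitrogen of the azide and a carbon of the alkene. Nothing has to break outright. Two drawn double bonds give way instead: N9-N5 drops to a single bond, and C7-C1 drops to a single bond. The double bond drawn between N5 and N3 stands on both sides of the arrow.

Now take the partners one at a time. The azide is a chain of three nitrogens, N9, N5 and N3. N9 carries an isopropyl group, a carbon bearing two methyl groups and a hydrogen. N5, in the middle, has a formal positive charge, and N3, at the open end, has a formal negative charge and bears no other group. The alkene partner is an aldehyde whose carbon-carbon double bond lies between C1 and C7. C1 carries a methyl group and a hydrogen, C7 carries a hydrogen and the aldehyde group, and these two groups are drawn trans across the double bond. The carbon-oxygen double bond of the aldehyde group takes no part in the change.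

The product holds a new five-membered ring of N9, N5, N3, C1 and C7, and it is drawn with no formal charges. N9 bears the isopropyl group, C1 the methyl group and C7 the aldehyde group, and both carbons are drawn as stereocentres.

At the saddle point the reacting atoms form a ring of five atoms, and the aldehyde's carbonyl group there is s-trans to the reacting C7-C1 double bond.

Gas phase, electronic energies, barriers from the separated molecules; the geometries come from B3LYP-D3(BJ)/def2-SVP. +6.4 kcal/mol: by so much this step's barrier moves from B3LYP-D3(BJ)/def2-SVP, 12.8 kcal/mol, to ωB97M-V/def2-TZVP, 19.2 kcal/mol. The 443 steps of its class computed alike show +6.3 kcal/mol in the median for that change, eight of ten between +5.4 kcal/mol and +7.2 kcal/mol: this step lies inside that span. The barrier at B3LYP-D3(BJ)/def2-SVP with the class's median added came within 0.9 kcal/mol of the barrier at ωB97M-V/def2-TZVP in eight of ten or more of these steps: allow for as much on a next step of the class. For this step too the sum came within the allowance: 19.1 kcal/mol, 0.1 kcal/mol from its barrier at ωB97M-V/def2-TZVP.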